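I read the drawing before anything else: `Clc1ccc([N:1]=[N+:6]=[N-:4])cc1.C[C:2](C)=[CH:5]OC(F)(F)F>>C[C:2]1(C)[N:1](c2ccc(Cl)cc2)[N:6]=[N:4][C@H:5]1OC(F)(F)F`. N1 carries the chlorophenyl ring. N6 stands between N1 and N4, and N4 is the terminal nitrogen of the azide. On the alkene, C2 carries two methyl groups. C5 carries one hydrogen and an oxygen, and that oxygen bears the trifluoromethyl group. N1-C2 forms. N4-C5 forms. C2-C5 drops to a single bond, and so does N1-N6. The product holds a five-membered ring. As drawn, from left to right, this step is a 1,3-dipolar cycloaddition of an azide to an alkene.

Now my questions. How high is the saddle point? Which number do I call the barrier, when one saddle point can be quoted in several kinds of energy? How far does each kind move that number? Where does the path end?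

I need a reference before I quote anything. Here the level is ωB97M-V/def2-TZVP//B3LYP-D3(BJ)/def2-SVP in the gas phase, energies are told in electronic energy and a barrier is measured from the separated molecules, save where something else is named. I start from the plainest kind and write down a 21.8 kcal/mol barrier in electronic energy above the separated molecules at ωB97M-V/def2-TZVP//B3LYP-D3(BJ)/def2-SVP in the gas phase. That is my anchor.

My second entry is a 22.5 kcal/mol barrier in electronic energy with zero-point energy above the separated molecules at ωB97M-V/def2-TZVP//B3LYP-D3(BJ)/def2-SVP in the gas phase. At B3LYP-D3(BJ)/def2-SVP in the gas phase, electronic energy with zero-point energy in place of electronic energy moves the barrier, counted from the separated molecules, by 0.7 kcal/mol: the two values count as about the same.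

My third entry is a 22.1 kcal/mol barrier in enthalpy above the separated molecules at ωB97M-V/def2-TZVP//B3LYP-D3(BJ)/def2-SVP in the gas phase. At B3LYP-D3(BJ)/def2-SVP in the gas phase, enthalpy in place of electronic energy moves the barrier, counted from the separated molecules, by 0.3 kcal/mol: the two values count as about the same.

My fourth entry is a 35.7 kcal/mol barrier in free energy (harmonic, 1 atm) above the separated molecules at ωB97M-V/def2-TZVP//B3LYP-D3(BJ)/def2-SVP in the gas phase. At B3LYP-D3(BJ)/def2-SVP in the gas phase, free energy (harmonic, 1 atm) in place of electronic energy raises the barrier, counted from the separated molecules, by 13.9 kcal/mol.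

Next I change the treatment of the low modes. That entry is a 37.0 kcal/mol barrier in free energy (low modes after Grimme, 1 atm) above the separated molecules at ωB97M-V/def2-TZVP//B3LYP-D3(BJ)/def2-SVP in the gas phase. At B3LYP-D3(BJ)/def2-SVP in the gas phase, free energy (low modes after Grimme, 1 atm) in place of electronic energy raises the barrier, counted from the separated molecules, by 15.2 kcal/mol.

One choice remains. A standard state is the fixed concentration of each dissolved species at which a free energy is quoted. I switch the harmonic value to that reference and write a 33.8 kcal/mol barrier in free energy (harmonic, 1 M) above the separated molecules at ωB97M-V/def2-TZVP//B3LYP-D3(BJ)/def2-SVP in the gas phase. At B3LYP-D3(BJ)/def2-SVP in the gas phase, free energy (harmonic, 1 M) in place of electronic energy raises the barrier, counted from the separated molecules, by 12.0 kcal/mol. Then I bring the low-mode treatment back and have a 35.1 kcal/mol barrier in free energy (low modes after Grimme, 1 M) above the separated molecules at ωB97M-V/def2-TZVP//B3LYP-D3(BJ)/def2-SVP in the gas phase. At B3LYP-D3(BJ)/def2-SVP in the gas phase, free energy (low modes after Grimme, 1 M) in place of electronic energy raises the barrier, counted from the separated molecules, by 13.3 kcal/mol.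

Now I leave the saddle point and go to the end of the path. The step ends on a -21.7 kcal/mol reaction energy in electronic energy between the minima at the two ends of the path at ωB97M-V/def2-TZVP//B3LYP-D3(BJ)/def2-SVP in the gas phase. The calculation also reports a -16.7 kcal/mol reaction energy in electronic energy between the minima at the two ends of the path at B3LYP-D3(BJ)/def2-SVP in the gas phase.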